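`Cl[C:3]#[N+:1][O-:5].C/[CH:8]=[CH:9]\CO`

Five atoms make up the ring in which this cycloaddition does its work: C3, N1 and O5 of the chlorinated nitrile oxide `Cl[C:3]#[N+:1][O-:5]`, and C8 and C9 of the alkene `C/[CH:8]=[CH:9]\CO`. In the nitrile oxide, C3 bears the chlorine and is drawn with a triple bond to N1, which carries a formal positive charge; O5, at the other end, carries the formal negative charge. In the alkene, C8 bears the methyl group and C9 the hydroxymethyl group, and the two substituents stand on the same side of the double bond. The product `C[C@@H:8]1[O:5][N:1]=[C:3](Cl)[C@@H:9]1CO` is a five-membered heterocycle in which both carbons of the former alkene have become stereocentres.

Read off the drawn structures, two bonds form: C3-C9 closes between the chlorine-bearing carbon and the carbon with the hydroxymethyl group, and O5-C8 closes between the oxygen and the carbon with the methyl group. Within the partners, C9-C8 drops to a single bond, and the triple bond C3-N1 becomes a double bond. The whole reaction is `Cl[C:3]#[N+:1][O-:5].C/[CH:8]=[CH:9]\CO>>C[C@@H:8]1[O:5][N:1]=[C:3](Cl)[C@@H:9]1CO`.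

Three questions remain open once the structures have been read. Does the ring close in one pass, or is there a halt on the way? Where on the path does the transition state lie? And how high is it?

Before any figure is quoted, the conventions need stating: bond orders are Wiberg bond orders in the IAO basis, and energies are given in electronic energy at B3LYP-D3(BJ)/def2-SVP in the gas phase, unless something else is named, and a barrier is counted from the complex of the two partners.

On the matter of a halt, the calculation finds that the path has a single stage. The path can then be followed from the reactant end, with attention on the two contacts that are to become ring bonds. At the start, 4% into the stretch of the path in which the bonds change, the electronic energy at B3LYP-D3(BJ)/def2-SVP in the gas phase stands at 7.1 kcal/mol above the complex of the two partners; C3-C9 is 2.64 Å long (bond order 0.06), O5-C8 is 2.64 Å long (0.05).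

The next thing to look for is the top of the profile. In the computed path, the transition state comes at 26% of the stretch of the path in which the bonds change, and judged by how far the bond changes have come, the transition state is early. What do the two contacts look like at that place? There, 26% into the stretch of the path in which the bonds change, the electronic energy at B3LYP-D3(BJ)/def2-SVP in the gas phase stands at 9.8 kcal/mol above the complex of the two partners; C3-C9 is 2.37 Å long (bond order 0.22), O5-C8 is 2.43 Å long (0.17).

As to height, the geometry's own level gives a barrier in electronic energy above the complex of the two partners at B3LYP-D3(BJ)/def2-SVP in the gas phase that comes to 9.8 kcal/mol. A single-point treatment on the same structures yields a barrier in electronic energy above the complex of the two partners at ωB97M-V/def2-TZVP//B3LYP-D3(BJ)/def2-SVP in the gas phase that comes to 13.6 kcal/mol. Both values are estimates from a model, and nothing beyond that is claimed for them.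

How do the two ring bonds progress beyond the top? The analysis of the bond orders locates a midpoint for each. According to it, C3-C9 reaches half of its change at 46% of the stretch of the path in which the bonds change, while O5-C8 reaches half of its change at 54% of that stretch. What these two positions mean for a sequence is left open in this discussion.

It remains to inspect the product end of the path, where the ring atoms approach their final places and the energy is to be set against the complex of the partners. Close to the end, 96% into the stretch of the path in which the bonds change, the electronic energy at B3LYP-D3(BJ)/def2-SVP in the gas phase stands at 39.4 kcal/mol below the complex of the two partners; C3-C9 is 1.59 Å long (bond order 0.95), O5-C8 is 1.66 Å long (0.81).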